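What does the transition state of `c1ccc([N+:5](=[CH2:6])[O-:3])cc1.C[C:1]#[C:8]C=O>>C[C:1]1=[C:8](C=O)[CH2:6][N:5](c2ccccc2)[O:3]1` look like, and how high is its barrier?

The forecaster judged the two molecules well matched on first seeing them. The step drawn here, read from left to right, is a 1,3-dipolar cycloaddition of a nitrone to an alkyne. Partner A is `[CH2:6]=[N+:5]([O-:3])c1ccccc1`, which bears O3, N5 and C6, and partner B is `C[C:1]#[C:8]C=O`, which bears C1 and C8.

Partner A carries a phenyl group on N5, and N5 also bears O3 and is doubly bonded to C6. As drawn, N5 has a formal positive charge and O3 a formal negative charge. Partner B is a short chain in which C1 and C8 are joined by a triple bond, with a methyl group on C1 and a formyl group on C8. Comparing the two sides of the arrow, C6 is joined to C8 in the product and O3 is joined to C1, so a ring of five atoms closes: O3, N5, C6, C8 and C1. The chain O3, N5, C6 of partner A passes into that ring whole, and C1 and C8 of partner B supply the other two ring atoms. The bond C6-N5 drops to a single bond, and the triple bond C8-C1 becomes a double bond inside the ring. The product carries no formal charges. The phenyl group stays on N5, the formyl group stays on C8 beside C6, and the methyl group stays on C1 beside O3.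

The forecaster reasoned that the formyl group would draw electron density away and, mistakenly, that this would make C8 the electrophilic end of the triple bond, when that end is the far carbon, C1. It also mistook the nitrone carbon C6 for the nucleophilic end of partner A, which in a nitrone is the oxygen, O3. On those premises, the contact between C6 and C8 should be the shorter one at the saddle point, and the contact between O3 and C1 should be the longer one. The forecaster assumed that the methyl group on C1 would neither block nor strongly favour attack there. The forecaster thought that an alkyne would suit the nitrone less well than an alkene would, and it reasoned that the formyl group would make up for this. It expected the phenyl group on N5 to stabilise partner A slightly and raise the barrier a touch. It expected a barrier a little below that of an unactivated alkyne. The forecaster judged the step strongly exothermic, and it concluded that the transition state should come early on the path.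

The calculation takes up these points in turn, beginning at the saddle point. The optimised structure has a single imaginary frequency of 348i cm-1, and the path has a single stage. By bond order is meant the Wiberg bond order in the IAO basis, by charge the IAO charge, at B3LYP-D3(BJ)/def2-SVP. C6-C8 makes up 57% of the stretching of the two forming bonds in the imaginary mode, and O3-C1 makes up 43% of the stretching of the two forming bonds in the imaginary mode.

Where do the two ends of the forming ring stand at the saddle point? The carbon-carbon contact comes out with a C6-C8 distance of 2.31 Å at the transition state. The forecast of 2.18 Å for C6-C8 was 0.13 Å too short, which counts as a hit. The carbon-oxygen contact has an O3-C1 distance of 2.01 Å. The forecast of 2.42 Å for O3-C1 was 0.41 Å too long. The ring closes with a C6-C8 distance of 1.51 Å at the product end of the path and an O3-C1 distance of 1.34 Å.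

How far has the bonding moved at this point? The two new links carry C6-C8 with a bond order of 0.27 at the transition state and O3-C1 with a bond order of 0.35. The bonds already present include C6-N5 with a bond order of 1.42, C8-C1 with a bond order of 2.35 and N5-O3 with a bond order of 1.19. C6-C8 stands at 27% of its change in bond order, and O3-C1 stands at 31% of its change in bond order. At the transition state, O3-C1 and C6-C8 are about equally far along, with a synchronicity of 0.92 at the transition state. The two forming bonds have made 29% of their change in bond order on average at the transition state, and the blind forecast that the transition state would be early holds: this is an early transition state.

How much charge has passed between the partners by then? Partner A has given up 0.09 e of charge at the transition state, and partner B has taken up 0.09 e of charge at the transition state. The oxygen end of partner A starts with -0.53 e on O3 at the reactant end of the path and comes to -0.42 e on O3 at the transition state. Its carbon end starts with -0.24 e on C6 at the reactant end of the path and comes to -0.17 e on C6 at the transition state.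

What remains is the energy of reaching this structure. What follows is enthalpy at ωB97M-V/def2-TZVP on geometries from B3LYP-D3(BJ)/def2-SVP in the gas phase, with each barrier counted from the separated molecules, wherever nothing else is named. The electronic distortion energy of partner A at B3LYP-D3(BJ)/def2-SVP in the gas phase, 8.4 kcal/mol, is smaller than that of partner B, 10.0 kcal/mol. Against this cost stands an electronic interaction energy of -16.6 kcal/mol between the two distorted partners at the transition state at B3LYP-D3(BJ)/def2-SVP in the gas phase. For the step as a whole the calculation has a -59.1 kcal/mol reaction energy in enthalpy between the separate, relaxed molecules of the two sides at ωB97M-V/def2-TZVP//B3LYP-D3(BJ)/def2-SVP in the gas phase. For the barrier itself, on the geometries optimised at B3LYP-D3(BJ)/def2-SVP, the saddle point's and those of the minima on both sides, the barrier in enthalpy above the separated molecules in the gas phase comes to 2.5 kcal/mol at B3LYP-D3(BJ)/def2-SVP, 6.1 kcal/mol at B3LYP-D3(BJ)/def2-TZVP, 4.5 kcal/mol at M06-2X/6-31G(d), 7.8 kcal/mol at M06-2X/def2-TZVP and 6.8 kcal/mol at ωB97M-V/def2-TZVP. The blind forecast of 14.0 kcal/mol for the barrier in enthalpy above the separated molecules at ωB97M-V/def2-TZVP//B3LYP-D3(BJ)/def2-SVP in the gas phase was 7.2 kcal/mol too high.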